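`CC(=O)O[CH:6]=[CH2:1].O=[N+]([O-])c1cccc([C:10](=[O:4])[O:2][OH:7])c1>>CC(=O)O[C@H:6]1[CH2:1][O:7]1.O=[N+]([O-])c1cccc([C:10]([OH:4])=[O:2])c1`

`N#CC[CH:6]=[CH2:1].O=[N+]([O-])c1cccc([C:10](=[O:4])[O:2][OH:7])c1>>N#CC[C@H:6]1[CH2:1][O:7]1.O=[N+]([O-])c1cccc([C:10]([OH:4])=[O:2])c1`

The pair shown is made of two reactions of a single class: from left to right as drawn, an epoxidation of an alkene by a peracid (the Prilezhaev reaction) each time.

The acetoxy member and the cyanomethyl member differ in one group: C6 bears an acetoxy group in the acetoxy member and a cyanomethyl group in the cyanomethyl member. On the left-hand side of each reaction stand two molecules: an alkene with its double bond between C1 and C6, and the same peracid on a nitro-substituted benzene ring. In that peracid, C10 is bonded to O2, O2 to O7 and O7 to H7, and O4 is double-bonded to C10. On the right-hand side of each reaction stand an epoxide and a carboxylic acid. The epoxide has a three-membered ring. Its ring atoms are C1, C6 and O7. In the acid, the former H7 is bonded to O4, and O2 is the carbonyl oxygen on C10. The new bonds are C1-O7, C6-O7 and H7-O4. The bonds that are gone are O7-H7 and O7-O2. C1-C6 drops to a single bond, C10-O4 drops to a single bond, and O2-C10 rises to a double bond. The changed group sits directly on C6, an atom whose bonds change: at one end of the double bond on the left-hand side, on the ring on the right-hand side. In the acetoxy member, C6 holds the group through an oxygen atom; in the cyanomethyl member, through a methylene carbon. The acetyl part and the cyano part lie beyond that atom.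

Two reaction energies within 1.0 kcal/mol of each other are too close to call; otherwise the more negative one is named as the lower; the four reaction energies are electronic energies, computed for the gas phase; right-hand side less left-hand side, taken between the separate, relaxed molecules of the two sides: that is either member's reaction energy; the same structures, those optimised at B3LYP-D3(BJ)/def2-SVP, are used at both levels.

At M06-2X/def2-TZVP the acetoxy member shows a reaction energy of -55.0 kcal/mol, the cyanomethyl member one of -54.1 kcal/mol: a difference of 0.9 kcal/mol, too close to call.

For the reaction energy at ωB97M-V/def2-TZVP the calculation returns -52.0 kcal/mol for the acetoxy member and -50.7 kcal/mol for the cyanomethyl member, so that the acetoxy member lies 1.3 kcal/mol lower.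

The difference, the cyanomethyl member's reaction energy less the acetoxy member's, is what a formal exchange would cost or give: the cyanomethyl member's reaction forwards together with the acetoxy member's backwards.

On going from M06-2X/def2-TZVP to ωB97M-V/def2-TZVP the reaction energy of the acetoxy member shifts by +3.0 kcal/mol, the one of the cyanomethyl member by +3.4 kcal/mol; with its sign, the difference is +0.9 kcal/mol before and +1.3 kcal/mol after the change, 0.4 kcal/mol apart.

The count for this class covers 570 pairs built from 412 reactions: signs aside, the median is 3.1 kcal/mol for a reaction energy's shift and 0.1 kcal/mol for a difference's change, and 0.4 kcal/mol bounds the change in eight pairs out of ten; a lower member is named at M06-2X/def2-TZVP in 315 pairs; at ωB97M-V/def2-TZVP that member stays lower in 292, gives way in none, and the call is too close in 23; this pair was itself counted.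

For a pair of the class that was not counted, the difference at ωB97M-V/def2-TZVP can be put equal to the one at M06-2X/def2-TZVP, a rule that is off by 0.4 kcal/mol or less eight times out of ten; of the 315 ranked pairs the ranking survives in 292; the 0.1 kcal/mol of a difference compares with 3.1 kcal/mol for a reaction energy on its own: at least double; the 0.4 kcal/mol reflects how the differences scatter, not how accurate either level is.

For this pair the rule is off by 0.4 kcal/mol, a miss within the 0.4 kcal/mol that covers eight pairs in ten; the call is too close at M06-2X/def2-TZVP; at ωB97M-V/def2-TZVP the lower reaction energy belongs to the acetoxy member.

How often such an estimate holds was counted on some computed cases of the class; for further cases it may hold less often.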